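How high is the barrier of this step, and how far does it differ from one surrounding to the next?

Begin with the groups on the reacting atoms in `[CH3:8][OH:2].C[C@H](c1ccc(Br)cc1)[CH:7]=[O:3]>>[CH2:8]=[O:2].C[C@H](c1ccc(Br)cc1)[CH2:7][OH:3]`. One reactant is a one-carbon alcohol: C8 carries three hydrogens, one of them named H8, and its fourth neighbour is O2, the oxygen of the hydroxyl group, whose hydrogen is H2. The other reactant is an aldehyde: C7 carries one hydrogen and is joined to O3 by a double bond, and its remaining neighbour is a stereocentre that bears a methyl group, a hydrogen and a para-bromophenyl ring. That stereocentre keeps all four of its substituents on both sides of the arrow, and the bromine stays on its ring.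

Now set the two sides against each other. The one-carbon alcohol has become formaldehyde, `[CH2:8]=[O:2]`, and the aldehyde has become the primary alcohol `C[C@@H]([CH2:7][OH:3])c1ccc(Br)cc1`. Which hydrogens have moved? H8 started on C8 and ends on C7, a carbon-to-carbon passage; H2 started on O2 and ends on O3, an oxygen-to-oxygen passage. So H8-C8 breaks and H8-C7 forms, while O2-H2 breaks and H2-O3 forms. That makes two bonds formed and two broken. The carbon-oxygen pairs answer to this: C8-O2 rises to a double bond, and C7-O3 drops to a single bond. C8 ends with two hydrogens and O2 with none, C7 ends with two hydrogens, and O3 ends as a hydroxyl oxygen. The one-carbon alcohol is oxidised and the aldehyde is reduced, and no third species appears in the equation. All of these changes belong to the same step, which passes through one saddle point.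

What does that saddle point cost? Energies are electronic, at B3LYP-D3(BJ)/def2-SVP; the barrier is counted from the complex of the two partners; each number in a solvent rests on single points at the gas-phase geometries and is set against the gas phase; 0.5 kcal/mol or less counts as about the same. For this exchange of two hydrogens the calculation finds a barrier of 30.0 kcal/mol in the gas phase. In the conductor-like model acetonitrile raises the barrier by 0.9 kcal/mol and toluene raises it by 0.5 kcal/mol: the second counts as about the same as in the gas phase. In SMD acetonitrile raises the barrier by 0.4 kcal/mol and toluene leaves it unchanged to the tenth of a kcal/mol: both count as about the same as in the gas phase. For each solvent the two continuum models, the conductor-like one and SMD, give barriers within 0.5 kcal/mol of each other. Charges are IAO charges. The named atoms are C7 and O3 of the aldehyde group, C8 and O2 of the one-carbon alcohol, and the two transferred hydrogens H2 and H8; at them H8-C8 and O2-H2 break, H8-C7 and H2-O3 form, C8-O2 rises to a double bond and C7-O3 drops to a single bond. At the transition state the named atoms bear 0.26 e less charge, signs aside, than at the reactant end of the path. In every 100 steps computed alike whose named atoms bear over 0.10 e less charge, signs aside, at the transition state, acetonitrile in the conductor-like model lowers the barrier in 31, raises it in 34 and leaves it about the same in 35: this step belongs to the 34 with the higher barrier; in SMD acetonitrile leaves this step's barrier about the same.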